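Drawn as `CS(=O)(=O)[C:7]([CH:8]=[CH2:2])=[CH2:1].CC/[CH:4]=[N:6]/C>>CC[C@@H:4]1[CH2:2][CH:8]=[C:7](S(C)(=O)=O)[CH2:1][N:6]1C`, the reaction has to make two bonds, C2-C4 and C1-N6, and it closes a ring of six atoms. In that product the methylsulfonyl group stands on C7 and the ethyl group on C4, with C1 lying between C7 and N6. C4-N6 drops to a single bond, C7-C1 drops to a single bond, C2-C8 drops to a single bond, and C8-C7 rises to a double bond.

The same two molecules, the diene `[CH2:2]=[CH:8][C:7](=[CH2:1])S(C)(=O)=O` and the dienophile `CC/[CH:4]=[N:6]/C`, can also join the other way round: C1-C4 and C2-N6 form, and the product is `CC[C@H:4]1[CH2:1][C:7](S(C)(=O)=O)=[CH:8][CH2:2][N:6]1C`, with C2 lying between C8 and N6. The first orientation goes by the name para, the second by the name meta. Each comes as an endo and an exo path, and on all four the reacting atoms form a ring of six atoms at the transition state.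

Throughout, the bond orders are of Wiberg's kind, in the IAO basis and the charges are IAO charges, at B3LYP-D3(BJ)/def2-SVP. Three questions stand open. Which of the new bonds has come further at each transition state? How high is each barrier? Which charge on the reacting atoms goes with the barrier?

Begin with the para orientation. The two forming bonds have made 32% of their change in bond order on average at the transition state of the endo para path, and C1-N6 is further along than C2-C4 at the transition state of the endo para path. Turning to the exo para path, the two forming bonds have made 30% of their change in bond order on average at the transition state of the exo para path; at the transition state of the exo para path, C2-C4 is less advanced than C1-N6. On the meta side, the two forming bonds have made 36% of their change in bond order on average at the transition state of the exo meta path, and at the transition state of the exo meta path, C2-N6 is further along than C1-C4. The remaining path completes the set: the two forming bonds have made 40% of their change in bond order on average at the transition state of the endo meta path. The transition state is early in all four paths.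

The energies come next. Unless something else is named, an energy here is an electronic energy at ωB97M-V/def2-TZVP on geometries from B3LYP-D3(BJ)/def2-SVP in the gas phase and a barrier is counted from the separated molecules. In rising order of the barrier in electronic energy above the separated molecules at ωB97M-V/def2-TZVP//B3LYP-D3(BJ)/def2-SVP in the gas phase: the endo para path, 11.9 kcal/mol, and the exo para path, 12.8 kcal/mol, about the same; the exo meta path, 19.8 kcal/mol; the endo meta path, 22.2 kcal/mol. Set the two para paths side by side: the barrier in electronic energy above the separated molecules at ωB97M-V/def2-TZVP//B3LYP-D3(BJ)/def2-SVP in the gas phase of the exo para path and that of the endo para path lie 0.9 kcal/mol apart, which counts as about the same. The endo para path and the exo para path lie too close to name a winner. Across the two orientations, the barrier in electronic energy above the separated molecules at ωB97M-V/def2-TZVP//B3LYP-D3(BJ)/def2-SVP in the gas phase of the exo meta path lies 7.9 kcal/mol above that of the endo para path. For the two endo paths, the barrier in electronic energy above the separated molecules at ωB97M-V/def2-TZVP//B3LYP-D3(BJ)/def2-SVP in the gas phase of the endo meta path lies 10.3 kcal/mol above that of the endo para path. The series as a whole spans a range of 10.3 kcal/mol between the lowest and the highest value of the barrier in electronic energy above the separated molecules at ωB97M-V/def2-TZVP//B3LYP-D3(BJ)/def2-SVP in the gas phase in the series. Turning from the transition states to the products, in rising order of the reaction energy in electronic energy between the separate, relaxed molecules of the two sides at ωB97M-V/def2-TZVP//B3LYP-D3(BJ)/def2-SVP in the gas phase: the endo meta path, -36.8 kcal/mol, and the exo meta path, -36.7 kcal/mol, and the endo para path, -36.6 kcal/mol, and the exo para path, -36.6 kcal/mol, about the same.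

What sets the four transition states apart? How evenly do the two new bonds grow on each path? In rising order of the synchronicity at the transition state: the endo para path, 0.00; the exo para path, 0.33; the exo meta path, 0.72; the endo meta path, 0.85. How is charge spread over the two atoms of the dienophile that react? In rising order of the charge on C4 at the transition state: the exo meta path, 0.01 e; the endo meta path, 0.04 e, and the exo para path, 0.04 e, about the same; the endo para path, 0.12 e. At the nitrogen end the four paths differ as well: in rising order of the charge on N6 at the transition state: the endo meta path, -0.23 e; the exo meta path, -0.20 e; the exo para path, -0.14 e; the endo para path, -0.05 e. The two terminal carbons of the diene also differ from path to path. The endo para path has C2 with a charge of -0.40 e at the transition state of the endo para path and C1 with a charge of -0.14 e. The exo para path has C2 with a charge of -0.35 e at the transition state of the exo para path and C1 with a charge of -0.15 e. The exo meta path has C1 with a charge of -0.33 e at the transition state of the exo meta path and C2 with a charge of -0.16 e. The endo meta path has C1 with a charge of -0.32 e at the transition state of the endo meta path and C2 with a charge of -0.17 e.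

Does the charge on N6 at the transition state go along with the barrier?

Among the four paths, in every pair that differs in both, the lower barrier in electronic energy above the separated molecules at ωB97M-V/def2-TZVP//B3LYP-D3(BJ)/def2-SVP in the gas phase goes with the less negative charge on N6 at the transition state.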